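`Cl/[CH:5]=[CH:3]\[CH:8]=[CH2:6].NC(=O)[CH:4]=[CH2:9]`

Look at the bonds you have to make. C6-C9 forms and C5-C4 forms, and these two new bonds join the diene `C=C/C=C\Cl` to the alkene `C=CC(N)=O`. You can follow the labels in `Cl/[CH:5]=[CH:3]\[CH:8]=[CH2:6].NC(=O)[CH:4]=[CH2:9]>>NC(=O)[C@H:4]1[C@H:5](Cl)[CH:3]=[CH:8][CH2:6][CH2:9]1`. What happens to the bonds already there? C6-C8 drops to a single bond, C3-C5 drops to a single bond, and C9-C4 drops to a single bond, while C8-C3 rises to a double bond. In the product `NC(=O)[C@@H:4]1[CH2:9][CH2:6][CH:8]=[CH:3][C@H:5]1Cl` the chlorine stands on C5 and the amide group on its neighbour C4.

At the saddle point the reacting atoms form a ring of six atoms, the diene is s-cis, and the approach is endo. Where do these structures come from? The saddle point and the minima on both sides were optimised at B3LYP-D3(BJ)/def2-SVP in the gas phase. Every other level you meet today is a single point on those same structures.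

Now you need a convention for the energies: barriers are counted from the separated molecules; unless something else is named they are given in electronic energy, in the gas phase, at B3LYP-D3(BJ)/def2-SVP.

Here are the open questions. What does going to each of the other levels do to the barrier of this step? Which way does each shift go, and by how much? We take the levels one name after another, beginning with the two that carry the same functional name as the geometry's own level.

Set against B3LYP-D3(BJ)/def2-SVP, B3LYP/6-31G(d)//B3LYP-D3(BJ)/def2-SVP raises the barrier, counted from the separated molecules, by 11.2 kcal/mol, both in electronic energy in the gas phase (this shift includes the effect of dropping the dispersion correction). Keep the basis set of the geometry and you get the next case: set against B3LYP-D3(BJ)/def2-SVP, B3LYP/def2-SVP//B3LYP-D3(BJ)/def2-SVP raises the barrier, counted from the separated molecules, by 10.8 kcal/mol, both in electronic energy in the gas phase. What about a different functional name on that basis set? Set against B3LYP-D3(BJ)/def2-SVP, PBE0-D3(BJ)/def2-SVP//B3LYP-D3(BJ)/def2-SVP lowers the barrier, counted from the separated molecules, by 1.7 kcal/mol, both in electronic energy in the gas phase. Two levels remain, and they share a functional name. Set against B3LYP-D3(BJ)/def2-SVP, ωB97X-D/6-311+G(d,p)//B3LYP-D3(BJ)/def2-SVP raises the barrier, counted from the separated molecules, by 7.1 kcal/mol, both in electronic energy in the gas phase. Set against B3LYP-D3(BJ)/def2-SVP, ωB97X-D/def2-TZVP//B3LYP-D3(BJ)/def2-SVP raises the barrier, counted from the separated molecules, by 8.9 kcal/mol, both in electronic energy in the gas phase.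

How high, then, is the barrier itself at each of these levels? As the calculation has it, the barrier in electronic energy above the separated molecules in the gas phase, always with the saddle point and the minima on both sides as optimised at B3LYP-D3(BJ)/def2-SVP, comes to 15.1 kcal/mol at B3LYP-D3(BJ)/def2-SVP, 26.3 kcal/mol at B3LYP/6-31G(d), 25.9 kcal/mol at B3LYP/def2-SVP, 13.5 kcal/mol at PBE0-D3(BJ)/def2-SVP, 22.2 kcal/mol at ωB97X-D/6-311+G(d,p) and 24.1 kcal/mol at ωB97X-D/def2-TZVP.

You also want to know where the product lies at each level. At the geometry's own level the step comes with a -47.2 kcal/mol reaction energy in electronic energy between the separate, relaxed molecules of the two sides at B3LYP-D3(BJ)/def2-SVP in the gas phase. The next level in our order has a -39.2 kcal/mol reaction energy in electronic energy between the separate, relaxed molecules of the two sides at B3LYP/6-31G(d)//B3LYP-D3(BJ)/def2-SVP in the gas phase. Then comes a -38.8 kcal/mol reaction energy in electronic energy between the separate, relaxed molecules of the two sides at B3LYP/def2-SVP//B3LYP-D3(BJ)/def2-SVP in the gas phase. With the other functional name the computed value is a -56.8 kcal/mol reaction energy in electronic energy between the separate, relaxed molecules of the two sides at PBE0-D3(BJ)/def2-SVP//B3LYP-D3(BJ)/def2-SVP in the gas phase. For the remaining pair you find a -49.1 kcal/mol reaction energy in electronic energy between the separate, relaxed molecules of the two sides at ωB97X-D/6-311+G(d,p)//B3LYP-D3(BJ)/def2-SVP in the gas phase. The closing entry of the series is a -46.7 kcal/mol reaction energy in electronic energy between the separate, relaxed molecules of the two sides at ωB97X-D/def2-TZVP//B3LYP-D3(BJ)/def2-SVP in the gas phase.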